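I look at the drawing first: `C=CC[N+:7](=[CH2:2])[O-:9].N#C/[CH:5]=[CH:1]\C#N>>C=CC[N:7]1[CH2:2][C@H:5](C#N)[C@H:1](C#N)[O:9]1`. The forecaster thought first that the two cyano groups would make the alkene strongly electron-poor. As drawn, from left to right, this step is a 1,3-dipolar cycloaddition of a nitrone to an alkene. Partner A is `C=CC[N+:7](=[CH2:2])[O-:9]`, which bears C2, N7 and O9, and partner B is `N#C/[CH:5]=[CH:1]\C#N`, which bears C1 and C5.

I read the labels and commit to what the drawing says. C2 is a methylene end, double-bonded to N7. N7 carries the positive charge and the allyl group. O9 sits on N7 and carries the negative charge. C1 and C5 are the alkene carbons, and each bears one cyano group. Two bonds form, C2-C5 and O9-C1. C2-N7 drops to a single bond, and C5-C1 drops to a single bond. N7, C2, C5, C1 and O9 end up linked in turn, so a ring of five atoms closes.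

Now I follow the forecast step by step, with no number in hand. The forecaster judged partner A a small dipole with an open methylene end. It reasoned that the highest occupied orbital of partner A would be concentrated on carbon and oxygen. The forecaster expected the lowest empty orbital of partner B to be low in energy and evenly spread over C1 and C5. It concluded that donation from partner A into partner B should be the main interaction. The forecaster inferred that the step should be fast for that reason. It guessed a figure for the barrier on those grounds.

The two bonds come next in its reasoning. The forecaster mistook C2 for the better nucleophilic end, which in a nitrone is the oxygen. It wrongly expected the cyano-bearing carbon C5 to be the more electrophilic site, though C1 and C5 are equivalent by symmetry. It guessed a shorter distance for C2-C5 than for O9-C1 at the transition state. The forecaster thought both forming bonds would still be well extended. It expected the alkene to be only partly pyramidalized. The forecaster concluded that the transition state would be early.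

That is the forecast. Now I turn to the calculation. What follows is electronic energy at ωB97M-V/def2-TZVP on geometries from B3LYP-D3(BJ)/def2-SVP in the gas phase, with each barrier counted from the separated molecules, wherever nothing else is named.

I begin with the orbitals of the separate partners. Partner A has the HOMO of partner A at -6.1 eV at B3LYP-D3(BJ)/def2-SVP and the LUMO of partner A at -0.7 eV at B3LYP-D3(BJ)/def2-SVP. Partner B has the HOMO of partner B at -8.5 eV at B3LYP-D3(BJ)/def2-SVP and the LUMO of partner B at -3.2 eV at B3LYP-D3(BJ)/def2-SVP. I pair them across. The gap from the HOMO of partner B to the LUMO of partner A at B3LYP-D3(BJ)/def2-SVP, 7.8 eV, is larger than the gap from the HOMO of partner A to the LUMO of partner B at B3LYP-D3(BJ)/def2-SVP, 2.9 eV.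

Next I go to the saddle point itself. The calculation locates it with a single imaginary frequency of 387i cm-1, and the path runs in one stage. Of the stretching of the two forming bonds in the imaginary mode, C2-C5 makes up 66%.

What does it cost to bend each partner into place? The electronic distortion energy of partner A at B3LYP-D3(BJ)/def2-SVP in the gas phase, 16.9 kcal/mol, is larger than that of partner B, 12.3 kcal/mol. Against that cost stands an electronic interaction energy of -30.9 kcal/mol between the two distorted partners at the transition state at B3LYP-D3(BJ)/def2-SVP in the gas phase.

Now I want the height of the pass. The computed path has a barrier of 3.1 kcal/mol above the separated molecules, in electronic energy at ωB97M-V/def2-TZVP//B3LYP-D3(BJ)/def2-SVP in the gas phase. The blind forecast of 14.0 kcal/mol for the barrier in electronic energy above the separated molecules at ωB97M-V/def2-TZVP//B3LYP-D3(BJ)/def2-SVP in the gas phase came out 10.9 kcal/mol too high. The step as a whole comes with a reaction energy of -32.5 kcal/mol between the separate, relaxed molecules of the two sides, in electronic energy at ωB97M-V/def2-TZVP//B3LYP-D3(BJ)/def2-SVP in the gas phase.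

I move from energies to geometry, and I take the new carbon-carbon bond on its own. The optimised structure has a C2-C5 distance of 2.10 Å at the transition state. The forecast of 2.20 Å for C2-C5 came out 0.10 Å too long, which counts as a hit. Then comes a C2-C5 distance of 1.56 Å at the product end of the path.

I treat the new carbon-oxygen bond the same way. Here the optimised structure has an O9-C1 distance of 2.02 Å at the transition state. The forecast of 2.40 Å for O9-C1 came out 0.38 Å too long. The guess that C2-C5 would be shorter than O9-C1 at the transition state does not hold. Then comes an O9-C1 distance of 1.44 Å at the product end of the path.

Lengths are done, and I switch to bond orders. Bond orders are Wiberg bond orders in the IAO basis, at B3LYP-D3(BJ)/def2-SVP. The bond order of C2-C5 at the transition state, 0.44, and that of O9-C1, 0.40, are about the same. The bonds drawn in the two partners stand at a C2-N7 bond order of 1.35 at the transition state, a C5-C1 bond order of 1.33 and an N7-O9 bond order of 1.23. C2-C5 has made 45% of its change in bond order, and O9-C1 has made 39% of its change in bond order. On average the two forming bonds stand at 42% of their change in bond order. The blind forecast that the transition state would be early does not hold: the transition state is central.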